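In `C/[C:8](=[CH:6]/[C:5](c1ccco1)=[O:4])[O:7][SiH:1](C)C>>C[C:8](/[CH:6]=[C:5](/c1ccco1)[O:4][SiH:1](C)C)=[O:7]`, the bond that has to be made is O4-Si1, which forms at the carbonyl oxygen of the reactant, and the bond that has to be broken is O7-Si1, which breaks at the enol oxygen. Silicon keeps its hydrogen and its two methyl groups throughout, so the step is the passage of one silyl group between two oxygen atoms. Those oxygens are linked by a chain of three carbons: O7 sits on C8, C8 is joined to C6, C6 is joined to C5, and C5 carries O4. In the reactant as drawn, O7 and C5 stand cis on the C6-C8 double bond. In the product as drawn, O4 and C8 stand cis on the C5-C6 double bond.

Silicon cannot change partners in isolation. O4 is doubly bonded to C5 in the reactant, and once it carries silicon it keeps a single link to carbon: O4-C5 drops to a single bond. O7 gives up silicon and takes a second bond to carbon: C8-O7 rises to a double bond. C8 can then keep just one bond to C6, so C6-C8 drops to a single bond, and C5-C6 rises to a double bond. The reactant is a ketone at C5 with a silyl enol ether at C8, and the product is a ketone at C8 with a silyl enol ether at C5. Of the six bonds that change, one forms, one breaks and four change order. The furan ring on C5, a five-membered ring with one oxygen, and the methyl group on C8 keep their bonds as drawn.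

What does this exchange cost? Energies are electronic, at B3LYP-D3(BJ)/def2-SVP; the barrier is counted from the minimum at the reactant end of the path; each number in a solvent rests on single points at the gas-phase geometries and is set against the gas phase; 0.5 kcal/mol or less counts as about the same. The calculation finds a barrier of 6.3 kcal/mol in the gas phase for the passage of Si1 from O7 to O4. The conductor-like model lowers the barrier by 0.6 kcal/mol in acetonitrile and lowers it by 0.4 kcal/mol in toluene: the second counts as about the same as in the gas phase. SMD lowers the barrier by 1.0 kcal/mol in acetonitrile and lowers it by 0.5 kcal/mol in toluene: the second counts as about the same as in the gas phase. The conductor-like model and SMD lie within 0.5 kcal/mol of each other in the barrier, for each solvent. Charges are IAO charges. The labelled atoms as drawn are the silicon Si1, the oxygens O4 and O7, and the carbons C5, C6 and C8; at them O4-Si1 forms, O7-Si1 breaks, C5-C6 rises to a double bond, C8-O7 rises to a double bond, O4-C5 drops to a single bond and C6-C8 drops to a single bond. Signs aside, the labelled atoms bear about as much charge at the transition state as at the reactant end of the path. Of every 100 steps computed alike whose labelled atoms bear about as much charge, signs aside, at the transition state, acetonitrile in the conductor-like model lowers the barrier in 51, leaves it about the same in 33 and raises it in 16: this step is one of the 51 with the lower barrier; in SMD acetonitrile lowers this step's barrier.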